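Which bonds have to be made and broken in the step `C[NH:4][C:2](=[O:5])[CH:9](O)[CH:7]=O>>O[CH:9]=[C:2]=[O:5].C[NH:4][CH:7]=O`, between which labelled atoms, and what does the barrier of that step come to? A carbon-nitrogen bond forms, a carbon-carbon bond breaks, a carbon-nitrogen bond breaks and a carbon-carbon single bond becomes a double bond: this step and the other members of its class, steps that start from one molecule, taken from two public data sets and computed anew, share this pattern of bonds. Of a structure only the changing bonds, and which of them have an atom in common, decide on membership; 10 non-hydrogen atoms is the largest member's size.

The bonds to be made and broken are these: N4-C7 forms, C9-C7 breaks and N4-C2 breaks, while C9-C2 rises to a double bond. The reactant is an open-chain amide whose chain runs C2, C9, C7. C2 is the amide carbon: it carries O5 as its carbonyl oxygen and N4 as the amide nitrogen, which bears a methyl group and one hydrogen. C9, in the middle, carries a hydroxyl group and one hydrogen. C7 is an aldehyde carbon, with its own carbonyl oxygen and one hydrogen. At the saddle point, N4, C2, C9 and C7 form a ring of four atoms and O5 lies outside it. Two molecules come out. One is a ketene, `[O:5]=[C:2]=[CH:9]O`, in which C2 has C9 and O5 as its two neighbours, with a double bond to each. The other is a formamide, `C[NH:4][CH:7]=O`, in which C7 is the carbonyl carbon of a new amide, with N4 as its nitrogen.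

Electronic energies in the gas phase, barriers from the minimum at the reactant end of the path; both levels on geometries from B3LYP-D3(BJ)/def2-SVP. Between M06-2X/def2-TZVP and ωB97M-V/def2-TZVP this step's barrier moves by +1.0 kcal/mol: from 53.5 kcal/mol to 54.5 kcal/mol. Eight of ten of the 419 steps of its class computed alike show a move between -1.2 kcal/mol and +1.2 kcal/mol, with a median of +0.1 kcal/mol: this step lies inside that span. The class's median move is small, +0.1 kcal/mol, so it is the allowance that counts; the barrier at ωB97M-V/def2-TZVP of a next step computed alike is estimated by its barrier at M06-2X/def2-TZVP with the class's median added, give or take 1.3 kcal/mol: in the class itself that held for eight of ten or more of the steps. If nothing is added, this step's barrier at M06-2X/def2-TZVP is 1.0 kcal/mol off the one at ωB97M-V/def2-TZVP; the class's median added gives a sum of 53.6 kcal/mol, 0.9 kcal/mol away: within the allowance. The 419 steps counted include this step.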